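Which bonds change in the step `C[C@@:9]1(c2ccccn2)[CH:5]=[CH:4][O:1]1>>C/[C:9](c1ccccn1)=[CH:5]/[CH:4]=[O:1]`, and what does the calculation find for it?

As drawn, from left to right, this step is a four-electron ring opening of a 2H-oxete.

The one bond that has to break is O1-C9. The bonds to be made are double bonds between atoms already joined: O1-C4 rises to a double bond and C5-C9 rises to a double bond, while C4-C5 drops to a single bond. No pair of atoms that is unjoined on the reactant side is joined on the product side.

The reactant is a four-membered ring of one oxygen and three carbons, with one carbon-carbon double bond in the ring. O1 is joined to C4 and C9, and C4 and C5 each carry one hydrogen. Besides its bonds to O1 and C5, C9 carries a methyl group and a pyridine ring, bound through the ring carbon next to the pyridine nitrogen. With these four different partners, C9 is a stereocentre, drawn with one configuration.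

The product is an open-chain unsaturated aldehyde, with C4 as the aldehyde carbon and O1 as its carbonyl oxygen. The double bond C5-C9 is drawn with the methyl group on C9 and C4 on opposite sides, and C9 is no stereocentre on this side.

Only the level of the energy changes: the geometries are those of B3LYP-D3(BJ)/def2-SVP; the energies are electronic, in the gas phase; by reaction energy is meant the difference between the reactant and the product, each at its lowest located minimum.

The reaction energy of this step is -26.2 kcal/mol at B3LYP-D3(BJ)/def2-SVP, -28.0 kcal/mol at B3LYP-D3(BJ)/def2-TZVP, a shift of -1.8 kcal/mol.

Among the 319 steps counted for this class, the shift has a median of -0.9 kcal/mol, eight of ten from -1.8 kcal/mol to -0.1 kcal/mol; this step, one of those counted, lies at the lower end of that span.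

On a further step of the class, take 0.9 kcal/mol off the value at B3LYP-D3(BJ)/def2-SVP, and the result estimates its reaction energy at B3LYP-D3(BJ)/def2-TZVP, usually to within 0.9 kcal/mol (how far the span above reaches from its median); what the margin covers is the shift's spread among the counted steps, not the error of either level.

On this step: -26.2 kcal/mol less 0.9 kcal/mol gives -27.1 kcal/mol; the calculation at B3LYP-D3(BJ)/def2-TZVP has -28.0 kcal/mol, 0.9 kcal/mol away, inside the margin.

How often such an estimate holds was counted on some computed cases of the class; for further cases it may hold less often.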